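The question is what the barrier of the step `FC(F)[C:2](=[S:3])[O:7][c:4]1ccccc1>>FC(F)[C:2]([S:3][c:4]1ccccc1)=[O:7]` amounts to, and which numbers can carry that name.

The bond C4-S3 has to form and the bond C4-O7 has to break. C4 is the ring carbon bound to O7, so the phenyl ring moves from O7 to S3. In the reactant `FC(F)[C:2](=[S:3])[O:7][c:4]1ccccc1`, C2 carries the difluoromethyl group, a double bond to S3 and a single bond to O7. In the product `[O:7]=[C:2]([S:3][c:4]1ccccc1)C(F)F`, the two bonds at C2 have exchanged their drawn character: O7-C2 rises to a double bond and C2-S3 drops to a single bond. The difluoromethyl group keeps its connections, and the ring keeps its six atoms. The step drawn here, read from left to right, is a 1,3 shift of an aryl group from oxygen to sulfur in O-aryl thiono compounds.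

Four things are open. How high above the reactant does the saddle point stand? Does that height change when zero-point energy, enthalpy and free energy take the place of the bare electronic energy? Do the treatment of the low modes and the standard state change it? And where does the product lie relative to the reactant?

Here the level is ωB97M-V/def2-TZVP//B3LYP-D3(BJ)/def2-SVP in the gas phase, energies are told in electronic energy and a barrier is measured from the reactant at its lowest located minimum, save where something else is named. On that footing the calculation gives the step a 46.3 kcal/mol barrier in electronic energy above the reactant at its lowest located minimum at ωB97M-V/def2-TZVP//B3LYP-D3(BJ)/def2-SVP in the gas phase. This is the starting point for every other kind of energy.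

Zero-point energy comes next, and with it the step has a 44.4 kcal/mol barrier in electronic energy with zero-point energy above the reactant at its lowest located minimum at ωB97M-V/def2-TZVP//B3LYP-D3(BJ)/def2-SVP in the gas phase. Enthalpy is the following kind, and there the step shows a 44.3 kcal/mol barrier in enthalpy above the reactant at its lowest located minimum at ωB97M-V/def2-TZVP//B3LYP-D3(BJ)/def2-SVP in the gas phase. The harmonic free energy gives the step a 45.3 kcal/mol barrier in free energy (harmonic, 1 atm) above the reactant at its lowest located minimum at ωB97M-V/def2-TZVP//B3LYP-D3(BJ)/def2-SVP in the gas phase. The same comparison can also be made at the level of the geometries. Going from electronic energy to free energy (harmonic, 1 atm) at B3LYP-D3(BJ)/def2-SVP in the gas phase moves the barrier, counted from the reactant at its lowest located minimum, by 1.0 kcal/mol: the two values count as about the same.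

The treatment of low modes after Grimme gives each vibration an entropy between that of a harmonic oscillator and that of a free rotor, closer to the rotor the softer the vibration, while zero-point energy and enthalpy stay harmonic. With that treatment the step has a 44.7 kcal/mol barrier in free energy (low modes after Grimme, 1 atm) above the reactant at its lowest located minimum at ωB97M-V/def2-TZVP//B3LYP-D3(BJ)/def2-SVP in the gas phase. Going from electronic energy to free energy (low modes after Grimme, 1 atm) at B3LYP-D3(BJ)/def2-SVP in the gas phase lowers the barrier, counted from the reactant at its lowest located minimum, by 1.6 kcal/mol.

The standard state is the last thing to vary. The harmonic treatment then gives the step a 45.3 kcal/mol barrier in free energy (harmonic, 1 M) above the reactant at its lowest located minimum at ωB97M-V/def2-TZVP//B3LYP-D3(BJ)/def2-SVP in the gas phase. The treatment of the low modes gives it a 44.7 kcal/mol barrier in free energy (low modes after Grimme, 1 M) above the reactant at its lowest located minimum at ωB97M-V/def2-TZVP//B3LYP-D3(BJ)/def2-SVP in the gas phase.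

What remains is the end of the path, with the phenyl ring on S3. The path has a reaction energy that comes to -10.7 kcal/mol in electronic energy between the minima at the two ends of the path at B3LYP-D3(BJ)/def2-SVP in the gas phase. The step has a reaction energy that comes to -12.0 kcal/mol in electronic energy between the minima at the two ends of the path at ωB97M-V/def2-TZVP//B3LYP-D3(BJ)/def2-SVP in the gas phase.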